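Start with what sits on the reacting atoms in `c1ccc([C:8]#[N+:2][S-:1])cc1.Clc1cccc([C:7]#[CH:6])c1>>Clc1cccc(-[c:7]2[c:8](-c3ccccc3)[n:2][s:1][cH:6]2)c1`. C8 carries a phenyl ring and is bonded to N2, which carries the formal positive charge. S1 ends that chain with the formal negative charge. On the alkyne, C7 carries the chlorophenyl ring and C6 carries a hydrogen. Across the arrow, C8-C7 forms and S1-C6 forms, so a ring closes. Count the ring in the product and you find five atoms, with the two aryl rings on neighbouring carbons.

As drawn, from left to right, this step is a 1,3-dipolar cycloaddition of a nitrile sulfide to an alkyne.

What would you expect from these structures? The forecaster reasoned that a nitrile sulfide was a high-energy, weakly bound dipole with a small frontier orbital gap to the alkyne. The neighbouring aryl rings should raise the barrier a little, but the forecaster judged that the reactivity of the dipole would outweigh that. The forecaster argued that two pi bonds would be traded for two new single bonds. The closed ring should bring stabilisation of its own, and the unstable dipole should make the step more exothermic than most.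

So how high is the barrier? From here on, energies are given in electronic energy at ωB97M-V/def2-TZVP//B3LYP-D3(BJ)/def2-SVP in the gas phase and a barrier is counted from the separated molecules, unless something else is named. The calculation places the saddle point at an 8.4 kcal/mol barrier above the separated molecules, in electronic energy at ωB97M-V/def2-TZVP//B3LYP-D3(BJ)/def2-SVP in the gas phase. The blind forecast of 12.0 kcal/mol for the barrier in electronic energy above the separated molecules at ωB97M-V/def2-TZVP//B3LYP-D3(BJ)/def2-SVP in the gas phase was 3.6 kcal/mol too high.

Now change the kind of energy, and keep the same saddle point. Add the vibrational ground state and you have an 8.8 kcal/mol barrier above the separated molecules, in electronic energy with zero-point energy at ωB97M-V/def2-TZVP//B3LYP-D3(BJ)/def2-SVP in the gas phase. Next comes an 8.6 kcal/mol barrier above the separated molecules, in enthalpy at ωB97M-V/def2-TZVP//B3LYP-D3(BJ)/def2-SVP in the gas phase. Free energy brings a 22.2 kcal/mol barrier above the separated molecules, in free energy (harmonic, 1 atm) at ωB97M-V/def2-TZVP//B3LYP-D3(BJ)/def2-SVP in the gas phase. Treat the low modes differently and you get a 23.1 kcal/mol barrier above the separated molecules, in free energy (low modes after Grimme, 1 atm) at ωB97M-V/def2-TZVP//B3LYP-D3(BJ)/def2-SVP in the gas phase.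

What is a standard state? The standard state of a free energy of dissolved molecules is the reference concentration at which each molecule is counted, here a molar one in place of a gas pressure. On that footing you read a 20.3 kcal/mol barrier above the separated molecules, in free energy (harmonic, 1 M) at ωB97M-V/def2-TZVP//B3LYP-D3(BJ)/def2-SVP in the gas phase. With the low modes handled as before, the figure is a 21.2 kcal/mol barrier above the separated molecules, in free energy (low modes after Grimme, 1 M) at ωB97M-V/def2-TZVP//B3LYP-D3(BJ)/def2-SVP in the gas phase.

What if you keep the geometries and change the method? On the geometries optimised at B3LYP-D3(BJ)/def2-SVP, the saddle point's and those of the minima on both sides, the barrier in electronic energy above the separated molecules in the gas phase comes to 4.0 kcal/mol at B3LYP-D3(BJ)/def2-SVP, 20.1 kcal/mol at B3LYP/6-31G(d), 8.6 kcal/mol at M06-2X/6-311+G(d,p) and 8.4 kcal/mol at ωB97M-V/def2-TZVP. Set against the geometry's own method, two shifts stand out for you to note. From B3LYP-D3(BJ)/def2-SVP to B3LYP/6-31G(d)//B3LYP-D3(BJ)/def2-SVP the barrier, counted from the separated molecules, rises by 16.1 kcal/mol; both barriers are in electronic energy in the gas phase. from B3LYP-D3(BJ)/def2-SVP to M06-2X/6-311+G(d,p)//B3LYP-D3(BJ)/def2-SVP the barrier, counted from the separated molecules, rises by 4.6 kcal/mol; both barriers are in electronic energy in the gas phase.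

And a continuum around the molecules? Going from the gas phase to a conductor-like polarizable continuum model of toluene at B3LYP-D3(BJ)/def2-SVP, in electronic energy, raises the barrier, counted from the separated molecules, by 1.6 kcal/mol. Going from the gas phase to the SMD (solvation model based on density) continuum model of toluene at B3LYP-D3(BJ)/def2-SVP, in electronic energy, raises the barrier, counted from the separated molecules, by 3.4 kcal/mol. Going from the gas phase to a conductor-like polarizable continuum model of acetonitrile at B3LYP-D3(BJ)/def2-SVP, in electronic energy, raises the barrier, counted from the separated molecules, by 3.0 kcal/mol. Going from the gas phase to the SMD (solvation model based on density) continuum model of acetonitrile at B3LYP-D3(BJ)/def2-SVP, in electronic energy, raises the barrier, counted from the separated molecules, by 3.8 kcal/mol.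

Where does the step lead? The path ends with a -76.3 kcal/mol reaction energy between the minima at the two ends of the path, in electronic energy at ωB97M-V/def2-TZVP//B3LYP-D3(BJ)/def2-SVP in the gas phase. The same path also shows a -66.3 kcal/mol reaction energy between the minima at the two ends of the path, in electronic energy at B3LYP-D3(BJ)/def2-SVP in the gas phase. The whole step comes to a -85.4 kcal/mol reaction energy between the separate, relaxed molecules of the two sides, in electronic energy at ωB97M-V/def2-TZVP//B3LYP-D3(BJ)/def2-SVP in the gas phase. The blind forecast of -62.0 kcal/mol for the reaction energy in electronic energy between the separate, relaxed molecules of the two sides at ωB97M-V/def2-TZVP//B3LYP-D3(BJ)/def2-SVP in the gas phase was 23.4 kcal/mol too high.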